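Notes on this sultine, `O=[S@:1]1[CH2:6][CH:3]=[CH:5][C@H:4](Cc2ccccc2)[O:2]1`. The ring has six atoms: S1, O2, C4, C5, C3 and C6. C4 carries the benzyl group and is bonded to the ring oxygen O2. C6 is a plain methylene on S1, and S1 also bears an exocyclic oxygen. C3 and C5 share the ring's double bond, with C3 joined to C6 and C5 joined to C4.

The step as drawn: `O=[S@:1]1[CH2:6][CH:3]=[CH:5][C@H:4](Cc2ccccc2)[O:2]1>>O=[S:1]=[O:2].c1ccc(C/[CH:4]=[CH:5]\[CH:3]=[CH2:6])cc1`.

As drawn, from left to right, this step is a retro-hetero-Diels-Alder loss of sulfur dioxide from a sultine to a diene.

Reading across the arrow, C6-S1 and C4-O2 break in the same step. C3-C5 drops to a single bond, C6-C3 and C5-C4 rise to double bonds, and O2-S1 rises to a double bond. The new diene is drawn cis at C5-C4.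

The forecaster reasoned that a ring of this type would be fragile and would lose sulfur dioxide on mild heating; it inferred its barrier from that fragility. For the whole step, the forecaster reasoned that two sigma bonds would be traded for one new pi bond on sulfur and the conjugation of the diene. It thought that making two fragments would cost electronic energy, and that the entropy behind such extrusions would be missing from that energy. It judged the cis diene slightly worse off than the trans isomer, and it expected the products to lie above the reactant.

Now the calculation. Unless something else is named, an energy here is an electronic energy at ωB97M-V/def2-TZVP on geometries from B3LYP-D3(BJ)/def2-SVP in the gas phase, and a barrier is counted from the reactant at its lowest located minimum. This step's numbers are for its endo transition state. For this saddle point the calculation gives a barrier of 29.9 kcal/mol in electronic energy above the reactant at its lowest located minimum at ωB97M-V/def2-TZVP//B3LYP-D3(BJ)/def2-SVP in the gas phase. The blind forecast of 25.0 kcal/mol for the barrier in electronic energy above the reactant at its lowest located minimum at ωB97M-V/def2-TZVP//B3LYP-D3(BJ)/def2-SVP in the gas phase lies 4.9 kcal/mol under the calculated value.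

Next, the starting point of the count. The minimum at the reactant end of the path is a zero of its own, and from it the saddle point has a barrier of 30.0 kcal/mol in electronic energy above the minimum at the reactant end of the path at ωB97M-V/def2-TZVP//B3LYP-D3(BJ)/def2-SVP in the gas phase.

Then the level of theory. On the geometries optimised at B3LYP-D3(BJ)/def2-SVP, the saddle point's and those of the minima on both sides, the barrier in electronic energy above the reactant at its lowest located minimum in the gas phase comes to 25.2 kcal/mol at B3LYP-D3(BJ)/def2-SVP, 19.8 kcal/mol at B3LYP-D3(BJ)/def2-TZVP, 30.4 kcal/mol at ωB97X-D/6-311+G(d,p), 28.4 kcal/mol at ωB97X-D/def2-TZVP and 29.9 kcal/mol at ωB97M-V/def2-TZVP. Set against the geometry's own level, in electronic energy in the gas phase, the change from B3LYP-D3(BJ)/def2-SVP to B3LYP-D3(BJ)/def2-TZVP//B3LYP-D3(BJ)/def2-SVP lowers the barrier, counted from the reactant at its lowest located minimum, by 5.4 kcal/mol. The second comparison: in electronic energy in the gas phase, the change from B3LYP-D3(BJ)/def2-SVP to ωB97X-D/6-311+G(d,p)//B3LYP-D3(BJ)/def2-SVP raises the barrier, counted from the reactant at its lowest located minimum, by 5.2 kcal/mol. The third: in electronic energy in the gas phase, the change from B3LYP-D3(BJ)/def2-SVP to ωB97X-D/def2-TZVP//B3LYP-D3(BJ)/def2-SVP raises the barrier, counted from the reactant at its lowest located minimum, by 3.2 kcal/mol.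

Last, where the step leads. The path ends with a reaction energy of 9.7 kcal/mol in electronic energy between the minima at the two ends of the path at ωB97M-V/def2-TZVP//B3LYP-D3(BJ)/def2-SVP in the gas phase. The calculation also gives a reaction energy of 11.5 kcal/mol in electronic energy between the minima at the two ends of the path at B3LYP-D3(BJ)/def2-SVP in the gas phase. Then comes a reaction energy of 11.8 kcal/mol in electronic energy between the separate, relaxed molecules of the two sides at ωB97M-V/def2-TZVP//B3LYP-D3(BJ)/def2-SVP in the gas phase. The blind forecast of 6.0 kcal/mol for the reaction energy in electronic energy between the separate, relaxed molecules of the two sides at ωB97M-V/def2-TZVP//B3LYP-D3(BJ)/def2-SVP in the gas phase lies 5.8 kcal/mol under the calculated value.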